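On the board we have `C[N:6](C)C.C1C[C@@H:1]([Br:4])[CH2:3]C1>>C[NH+:6](C)C.[Br-:4].C1C[CH:1]=[CH:3]C1`. In the bromide `[Br:4][CH:1]1CCC[CH2:3]1`, C1 carries Br4 and one other hydrogen. Its ring neighbour C3 carries H3 and one further hydrogen. The ring of `[Br:4][CH:1]1CCC[CH2:3]1` has five carbon atoms. The amine `C[N:6](C)C` has N6 at its centre, with three methyl groups on it. Reading across the arrow, N6-H3 forms, H3-C3 breaks and C1-Br4 breaks, while C3-C1 rises to a double bond. As drawn, from left to right, this step is an E2 elimination from an alkyl halide with an amine as the base.

What would a forecaster expect from these drawings alone? The forecaster reasoned that a neutral amine taking a proton would make two ions from two neutral partners, and it expected the barrier to carry that cost. The forecaster argued that bromide would be a good leaving group and the amine a moderate base. It concluded that C1-Br4 should change before N6-H3. It expected a late transition state because the products should be a salt pair above the neutral reactants. The forecaster pictured one saddle with no intermediate, so the path should run in one stage.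

Now we turn to the calculation, and we write our conventions on the board before any energy goes up. Throughout, the level is B3LYP-D3(BJ)/ma-def2-SVP (with p functions on hydrogen) in a conductor-like polarizable continuum model of acetonitrile and the energies are given in electronic energy, unless something else is named; a barrier is counted from the complex of the two partners; the geometries were optimised in that medium too. We need one more convention: by bond order is meant the Wiberg bond order in the IAO basis.

We walk the path from the reactant end. Our eyes go to N6-H3, H3-C3 and C1-Br4: 24% into the stretch of the path in which the bonds change, the electronic energy at B3LYP-D3(BJ)/ma-def2-SVP (with p functions on hydrogen) in a conductor-like polarizable continuum model of acetonitrile stands at 7.0 kcal/mol above the complex of the two partners; N6-H3 is 1.96 Å long (bond order 0.07), H3-C3 is 1.12 Å long (0.82), C1-Br4 is 2.32 Å long (0.72).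

Where does the transition state lie? The transition state lies at 66% of the stretch of the path in which the bonds change. The blind forecast that the transition state would be late does not hold: the three forming and breaking bonds have made 42% of their change in bond order at the transition state, on average: by that measure (under 40% early, over 60% late) it is central; where it lies on the way, in per cent of the stretch, is another measure.

How high is the saddle point? The climb comes out as a barrier of 21.3 kcal/mol in electronic energy above the complex of the two partners at ωB97M-V/def2-TZVP//B3LYP-D3(BJ)/ma-def2-SVP (with p functions on hydrogen) in a conductor-like polarizable continuum model of acetonitrile. Beside it we write a barrier of 12.2 kcal/mol in electronic energy above the complex of the two partners at B3LYP-D3(BJ)/ma-def2-SVP (with p functions on hydrogen) in a conductor-like polarizable continuum model of acetonitrile. The blind forecast of 27.0 kcal/mol for the barrier in electronic energy above the complex of the two partners at B3LYP-D3(BJ)/ma-def2-SVP (with p functions on hydrogen) in a conductor-like polarizable continuum model of acetonitrile lies 14.8 kcal/mol over the calculated value.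

In what sequence do the bonds change? Along the path H3-C3 lags behind C1-Br4, and along the path H3-C3 and N6-H3 change together. We can put marks on the stretch for each bond: C1-Br4 reaches half of its change at 53% of the stretch of the path in which the bonds change, H3-C3 reaches half of its change at 73% of that stretch, and N6-H3 reaches half of its change at 74% of that stretch. As to the sequence, the blind forecast that C1-Br4 would change before N6-H3 along the path holds: along the path C1-Br4 changes before N6-H3. For the shape of the whole path, the forecast that the path would run in one stage holds: the path runs in one stage.

Back to N6-H3, H3-C3 and C1-Br4 once more: 100% into the stretch of the path in which the bonds change, the electronic energy at B3LYP-D3(BJ)/ma-def2-SVP (with p functions on hydrogen) in a conductor-like polarizable continuum model of acetonitrile stands at 6.1 kcal/mol below the complex of the two partners; N6-H3 is 1.05 Å long (bond order 0.76), H3-C3 is 1.85 Å long (0.09), C1-Br4 is 2.94 Å long (0.03).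

The point at 100% of that stretch is not the path's end: its energy stands 10.1 kcal/mol above the minimum at the product end of the path. The calculation gives a -16.2 kcal/mol reaction energy in electronic energy between the minima at the two ends of the path at B3LYP-D3(BJ)/ma-def2-SVP (with p functions on hydrogen) in a conductor-like polarizable continuum model of acetonitrile. At this level and between these minima, the blind forecast that the salt pair would lie above the neutral reactants does not hold.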